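`C[C:8](O)=[O:5].C[C:9](=O)[NH2:1]`

C8-N1 forms, O5-C9 forms and C9-N1 breaks in this step: `C[C:8](O)=[O:5].C[C:9](=O)[NH2:1]>>C[C:8](O)([O:5][C:9](C)=O)[NH2:1]`. Its class: steps of two public data sets, computed anew, in which bonds between the same elements form, break and change their order in the same pattern.

What are the two molecules? The left one is acetic acid, `C[C:8](=[O:5])O`. Its carbon C8 bears a methyl group, a hydroxyl group and the doubly bonded oxygen O5. The right one is acetamide, `C[C:9]([NH2:1])=O`. Its carbon C9 bears a methyl group, a doubly bonded oxygen and the amino nitrogen N1, and N1 carries two hydrogens.

Which atoms take part? Two carbonyl carbons and two heteroatoms do: C8 and O5 from the acid, C9 and N1 from the amide. C8-N1 forms between the acid carbon and the amide nitrogen. O5-C9 forms between the acid oxygen and the amide carbon. C9-N1 breaks, the one bond lost in the step, and C8-O5 drops to a single bond.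

Does any hydrogen change its place? As drawn, none does: the hydroxyl group stays on C8 with its hydrogen, and N1 keeps both of its hydrogens.

What shape do the reacting atoms take at the saddle point? C8, N1, C9 and O5 form a ring of four atoms there.

What comes out? A single molecule, `C[C:9](=O)[O:5][C:8](C)([NH2:1])O`. C8 now bears the amino group and O5 beside its methyl and hydroxyl groups, all by single bonds, and O5 links C8 to C9, which has its methyl group and its doubly bonded oxygen.

On geometries from B3LYP-D3(BJ)/def2-SVP throughout: electronic energies in the gas phase, with barriers from the separated molecules. This step's barrier reads 46.6 kcal/mol at B3LYP/def2-SVP and 41.1 kcal/mol at B3LYP-D3(BJ)/def2-SVP, a move by -5.5 kcal/mol. Its class, 121 steps computed alike, has a median of -5.4 kcal/mol for that change, with eight of ten from -7.3 kcal/mol to -4.1 kcal/mol: this step lies inside that span. A next step of this class computed alike: its barrier at B3LYP/def2-SVP plus the class's median, give or take 1.9 kcal/mol, is what to expect at B3LYP-D3(BJ)/def2-SVP: it held in eight of ten or more of these steps. On this step itself 46.6 kcal/mol with the median added gives 41.2 kcal/mol, 0.1 kcal/mol from the 41.1 kcal/mol at B3LYP-D3(BJ)/def2-SVP: within that allowance; with nothing added the two barriers lie 5.5 kcal/mol apart; this step is itself among the 121 steps counted.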